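`CC[C:8]#[N+:9][N-:6]C.c1coc([C:3]#[N:2])n1>>CC[c:8]1[n:9][n:6](C)[c:3](-c2ncco2)[n:2]1`

`CC[C:8]#[N+:9][N-:6]C.FC(F)(F)[C:3]#[N:2]>>CC[c:8]1[n:9][n:6](C)[c:3](C(F)(F)F)[n:2]1`

One class holds both reactions shown: taken from left to right as drawn, either one is a 1,3-dipolar cycloaddition of a nitrile imine to a cyano group.

Both reactions start from the same nitrile imine: an ethyl group stands on C8, C8 is triple-bonded to the positively charged N9, and N9 is joined to the negatively charged N6, which carries a methyl group. The second molecule on each left-hand side holds a cyano group, with C3 triple-bonded to N2. Each right-hand side is a single neutral molecule built on a five-membered ring of C8, N9, N6, C3 and N2. Two bonds form, C8-N2 and N6-C3, and these close the ring. The C8-N9 and N2-C3 triple bonds are gone from the right-hand side, although each of these atom pairs stays bonded within the ring. No bond breaks as drawn, and the formal charges on N9 and N6 are gone. The one group that is changed stands on C3: an oxazol-2-yl ring in the oxazol-2-yl member, attached through its carbon flanked by ring oxygen and ring nitrogen, and a trifluoromethyl group in the trifluoromethyl member. On both sides of each reaction, this group sits directly on C3, an atom whose bonds change. In each product, C3 lies between N2 and N6, and the group is further off from C8 and N9.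

Both reaction energies are defined alike: the difference between the separate, relaxed molecules of the two sides, with the left-hand side subtracted; a difference of 1.0 kcal/mol or less is too close to call; above that, the lower reaction energy is the more negative or less positive one; what is compared throughout is the electronic reaction energy in the gas phase; at neither level is a structure relaxed again: reactants and products stand as optimised at B3LYP-D3(BJ)/def2-SVP.

At M06-2X/def2-TZVP, -91.8 kcal/mol is computed as the reaction energy of the oxazol-2-yl member, -94.5 kcal/mol as that of the trifluoromethyl member: the trifluoromethyl member is lower in reaction energy by 2.7 kcal/mol.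

Taken at ωB97M-V/def2-TZVP, the reaction energy is -94.6 kcal/mol in the oxazol-2-yl member's case and -96.8 kcal/mol in the trifluoromethyl member's; the trifluoromethyl member's reaction energy is the lower of the two, by 2.2 kcal/mol.

The trifluoromethyl member's reaction energy less the oxazol-2-yl member's equals the energy of an exchange on paper, in which the trifluoromethyl member's reaction runs forwards and the oxazol-2-yl member's backwards.

From M06-2X/def2-TZVP to ωB97M-V/def2-TZVP, -2.8 kcal/mol is the shift of the oxazol-2-yl member's reaction energy and -2.3 kcal/mol that of the trifluoromethyl member's: the difference goes from -2.7 kcal/mol to -2.2 kcal/mol, a change of 0.5 kcal/mol.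

For 30 pairs from 34 reactions of the class, the median sizes are 2.8 kcal/mol for the shift of a reaction energy and 0.4 kcal/mol for the change of a difference; in eight pairs out of ten the change stays at 0.5 kcal/mol or less; of 21 pairs with a lower member at M06-2X/def2-TZVP, that member is still the lower at ωB97M-V/def2-TZVP in 21, the other one in none, and the call is too close in none; this pair was itself counted.

For one more pair from the class, carry the difference at M06-2X/def2-TZVP over unchanged; eight times out of ten the difference at ωB97M-V/def2-TZVP lies within 0.5 kcal/mol of that; of the 21 ranked pairs the ranking survives in 21; for a single reaction energy the median shift is 2.8 kcal/mol, two times the difference's 0.4 kcal/mol or more; what is measured is the change of level, not the error of either level.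

For this pair the rule is off by 0.5 kcal/mol, a miss within the 0.5 kcal/mol that covers eight pairs in ten; at M06-2X/def2-TZVP as at ωB97M-V/def2-TZVP, the lower reaction energy belongs to the trifluoromethyl member.

How often such an estimate holds was counted on some computed cases of the class; for further cases it may hold less often.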